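Here are the bonds to make and break, in the step as drawn: `CC/[C:4]([C:7](=[OH+])[CH:2]=[CH2:5])=[CH:8]\c1ccccc1>>CC[C:4]1=[C:7](O)[CH+:2][CH2:5][C@H:8]1c1ccccc1`. One new bond forms, C5-C8, and it joins the two ends of the chain. C5-C2 drops to a single bond, C4-C8 drops to a single bond, and C4-C7 rises to a double bond. Nothing drawn as a bond breaks outright. On the left, the formal positive charge stands on the protonated oxygen at C7. On the right, it stands on C2, and the oxygen is a hydroxyl group on C7. C4 carries the ethyl group throughout, and C8 carries the phenyl ring. The product holds a five-membered ring of carbon atoms beside the phenyl ring.

As drawn, from left to right, this step is a Nazarov cyclisation.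

What do we want to settle at this board? How high is the barrier of this step? When a colleague quotes that barrier, which kind of energy is meant, and from which starting point is it counted? Does the number move as we go from one kind of energy to the next?

We need a convention before we write anything down: unless something else is named, an energy here is an electronic energy at ωB97M-V/def2-TZVP on geometries from B3LYP-D3(BJ)/def2-SVP in the gas phase, and a barrier is counted from the reactant at its lowest located minimum. We begin with the bare electronic energy, and for this saddle point the calculation gives a 13.7 kcal/mol barrier in electronic energy above the reactant at its lowest located minimum at ωB97M-V/def2-TZVP//B3LYP-D3(BJ)/def2-SVP in the gas phase.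

Now we take the other kinds of energy in turn. Zero-point energy comes next, and we write a 12.5 kcal/mol barrier in electronic energy with zero-point energy above the reactant at its lowest located minimum at ωB97M-V/def2-TZVP//B3LYP-D3(BJ)/def2-SVP in the gas phase. Going from electronic energy to electronic energy with zero-point energy at B3LYP-D3(BJ)/def2-SVP in the gas phase lowers the barrier, counted from the reactant at its lowest located minimum, by 1.2 kcal/mol. We pass on to enthalpy, with a 12.0 kcal/mol barrier in enthalpy above the reactant at its lowest located minimum at ωB97M-V/def2-TZVP//B3LYP-D3(BJ)/def2-SVP in the gas phase. Going from electronic energy to enthalpy at B3LYP-D3(BJ)/def2-SVP in the gas phase lowers the barrier, counted from the reactant at its lowest located minimum, by 1.7 kcal/mol.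

Free energy is the next column on the board. In the harmonic treatment we write a 13.4 kcal/mol barrier in free energy (harmonic, 1 atm) above the reactant at its lowest located minimum at ωB97M-V/def2-TZVP//B3LYP-D3(BJ)/def2-SVP in the gas phase. Going from electronic energy to free energy (harmonic, 1 atm) at B3LYP-D3(BJ)/def2-SVP in the gas phase moves the barrier, counted from the reactant at its lowest located minimum, by 0.3 kcal/mol, which counts as about the same. The low modes can be treated another way, and with the treatment after Grimme we write a 13.1 kcal/mol barrier in free energy (low modes after Grimme, 1 atm) above the reactant at its lowest located minimum at ωB97M-V/def2-TZVP//B3LYP-D3(BJ)/def2-SVP in the gas phase. Going from electronic energy to free energy (low modes after Grimme, 1 atm) at B3LYP-D3(BJ)/def2-SVP in the gas phase moves the barrier, counted from the reactant at its lowest located minimum, by 0.6 kcal/mol, which counts as about the same.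

One choice remains on this side of the board. The standard state of a free energy for a dissolved species is the reference concentration at which that species is counted. With the harmonic treatment, this choice gives a 13.4 kcal/mol barrier in free energy (harmonic, 1 M) above the reactant at its lowest located minimum at ωB97M-V/def2-TZVP//B3LYP-D3(BJ)/def2-SVP in the gas phase. With the low modes after Grimme, we arrive at a 13.1 kcal/mol barrier in free energy (low modes after Grimme, 1 M) above the reactant at its lowest located minimum at ωB97M-V/def2-TZVP//B3LYP-D3(BJ)/def2-SVP in the gas phase.

From where do we count? The path has a minimum at its reactant end, and that is a starting point of its own. Measured from there, the saddle point carries a 13.9 kcal/mol barrier in electronic energy above the minimum at the reactant end of the path at ωB97M-V/def2-TZVP//B3LYP-D3(BJ)/def2-SVP in the gas phase.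

Where does the step lead? We find a -1.2 kcal/mol reaction energy in electronic energy between the minima at the two ends of the path at B3LYP-D3(BJ)/def2-SVP in the gas phase. We note a -6.7 kcal/mol reaction energy in electronic energy between the minima at the two ends of the path at ωB97M-V/def2-TZVP//B3LYP-D3(BJ)/def2-SVP in the gas phase.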